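Let us put `CCC[CH2:6]/[CH:3]=[CH:4]\[CH:8]=[CH2:5]` on the board and read what surrounds the reacting atoms. C6 is a saturated carbon that carries a propyl chain, the hydrogen H6 and the vinylic carbon C3. C3 and C4 share a cis double bond. C4 is joined to C8, and C8 holds the terminal methylene carbon C5, which bears nothing but hydrogens. So a butadiene unit stands next to a saturated carbon bearing hydrogen, and the cis link places C6 and C5 at the two ends of one five-carbon chain.

Now the product, `CCC/[CH:6]=[CH:3]\[CH:4]=[CH:8]/[CH3:5]`. H6 has left C6 and sits on C5, which has become a methyl group. H6-C6 breaks and H6-C5 forms. The double bonds move over by one position along the chain. C6-C3 rises to a double bond, and C4-C8 rises to a double bond. C3-C4 drops to a single bond, and C8-C5 drops to a single bond. Both sides are conjugated dienes of the same formula; what differs is where the alkyl groups stand on the diene.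

What do we want to know? How high is the saddle point for this hydrogen shift, and how does the reaction energy come out? And the question for today: how much does the answer depend on the level named beside it? The saddle point and both minima are optimised once, and every further level is a single point on those structures. Our convention for the board: energies are given in electronic energy at B3LYP-D3(BJ)/def2-SVP in the gas phase, unless something else is named, and a barrier is counted from the reactant at its lowest located minimum.

At the geometry's own level we find a barrier of 37.1 kcal/mol in electronic energy above the reactant at its lowest located minimum at B3LYP-D3(BJ)/def2-SVP in the gas phase. Across the step the calculation has a reaction energy in electronic energy between the separate, relaxed molecules of the two sides at B3LYP-D3(BJ)/def2-SVP in the gas phase that comes to -2.2 kcal/mol.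

We begin the tour by taking the dispersion term away and keeping the basis set, and we get a barrier of 37.9 kcal/mol in electronic energy above the reactant at its lowest located minimum at B3LYP/def2-SVP//B3LYP-D3(BJ)/def2-SVP in the gas phase. On that term itself, at B3LYP-D3(BJ)/def2-SVP, in electronic energy, the D3(BJ) dispersion term moves the barrier, counted from the reactant at its lowest located minimum, by 0.7 kcal/mol, which counts as about the same.

Next, still without the dispersion term, comes the Pople-type basis, with a barrier of 39.0 kcal/mol in electronic energy above the reactant at its lowest located minimum at B3LYP/6-31G(d)//B3LYP-D3(BJ)/def2-SVP in the gas phase. Against our starting point, going from B3LYP-D3(BJ)/def2-SVP to B3LYP/6-31G(d)//B3LYP-D3(BJ)/def2-SVP, in electronic energy in the gas phase, raises the barrier, counted from the reactant at its lowest located minimum, by 1.9 kcal/mol.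

Then we return to the dispersion-corrected level and change the basis set alone. Here we write a barrier of 38.3 kcal/mol in electronic energy above the reactant at its lowest located minimum at B3LYP-D3(BJ)/def2-TZVP//B3LYP-D3(BJ)/def2-SVP in the gas phase, and going from B3LYP-D3(BJ)/def2-SVP to B3LYP-D3(BJ)/def2-TZVP//B3LYP-D3(BJ)/def2-SVP, in electronic energy in the gas phase, raises the barrier, counted from the reactant at its lowest located minimum, by 1.2 kcal/mol.

Two range-separated levels remain. For one of them, going from B3LYP-D3(BJ)/def2-SVP to ωB97X-D/6-311+G(d,p)//B3LYP-D3(BJ)/def2-SVP, in electronic energy in the gas phase, raises the barrier, counted from the reactant at its lowest located minimum, by 3.0 kcal/mol. For the other, going from B3LYP-D3(BJ)/def2-SVP to ωB97M-V/def2-TZVP//B3LYP-D3(BJ)/def2-SVP, in electronic energy in the gas phase, raises the barrier, counted from the reactant at its lowest located minimum, by 3.1 kcal/mol.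

What becomes of the reaction energy at these two? One column of the board takes a reaction energy in electronic energy between the separate, relaxed molecules of the two sides at ωB97X-D/6-311+G(d,p)//B3LYP-D3(BJ)/def2-SVP in the gas phase that comes to -1.4 kcal/mol. The other takes a reaction energy in electronic energy between the separate, relaxed molecules of the two sides at ωB97M-V/def2-TZVP//B3LYP-D3(BJ)/def2-SVP in the gas phase that comes to -1.5 kcal/mol.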